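A cyclopentane ring sits on a chain of seven carbons in the step `C1CCC([CH2:6]/[CH:4]=[CH:10]\[CH:9]=[CH:2]/[CH:11]=[CH2:5])C1>>C1CCC(\[CH:6]=[CH:4]/[CH:10]=[CH:9]\[CH:2]=[CH:11]/[CH3:5])C1`.

The step drawn here, read from left to right, is a [1,7]-sigmatropic hydrogen shift.

What stands on the carbon that gives up the hydrogen? C6 is a methylene carbon. It bears H6 and a second hydrogen, and it is bonded to one carbon of the cyclopentane ring and to C4. No heteroatom, charge or further substituent stands on it.

What stands on the carbon that receives it? C5 is the other end of the chain, a methylene end with two hydrogens of its own. It is doubly bonded to C11 and carries no other group.

What lies between these two ends? Five carbons, C4, C10, C9, C2 and C11, each bear one hydrogen and no substituent. The reactant is a conjugated triene: C4-C10, C9-C2 and C11-C5 are drawn double, while C10-C9 and C2-C11 are drawn single. Both inner double bonds are drawn cis. C6 and C9 stand on the same side of C4-C10, and C10 and C11 stand on the same side of C9-C2.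

Which bonds to hydrogen change? One forms and one breaks. H6-C6 breaks and H6-C5 forms, so H6 passes from one end of the seven-carbon chain to the other.

What happens to the carbon skeleton? No carbon-carbon bond forms or breaks, but all six links of the chain change their order. C6-C4, C10-C9 and C2-C11 each rise to a double bond. C4-C10, C9-C2 and C11-C5 each drop to a single bond. The cyclopentane ring stays as drawn.

What is new in the product? A methyl group now ends the chain at C5, and the ring stands on C6, which bears one hydrogen and belongs to a double bond. All three double bonds of this new triene are drawn cis.

Both barriers count from the reactant at its lowest located minimum, at B3LYP-D3(BJ)/def2-SVP, with geometries and harmonic frequencies of that level, as an ideal gas at 298.15 K and 1 atm; in this class one molecule passes through the saddle point. A Gibbs free energy of activation adds to the electronic barrier the changes in zero-point energy, thermal enthalpy and, times minus the temperature, entropy. 21.6 kcal/mol in electronic energy, 21.8 kcal/mol in free energy: a correction of +0.2 kcal/mol. The entropy term alone comes to +3.6 kcal/mol: a single molecule keeps its translation and nearly all its rotation on the way to the saddle point. 333 reactions counted for the class: a median correction of -0.6 kcal/mol, four in five between -1.4 kcal/mol and 0.0 kcal/mol; here it lies over that range. What to try on a further reaction of the class: take off 0.6 kcal/mol, allow a margin of 0.8 kcal/mol; at least four cases in five stayed inside that. For this reaction the median correction gives 21.0 kcal/mol, the computed barrier 21.8 kcal/mol: a gap of 0.8 kcal/mol, inside the margin; the margin is the longer of that range's two sides from the median, so a reaction beyond the end nearer the median can still lie inside it.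

How often such an estimate holds was counted on some computed cases of the class; for further cases it may hold less often.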